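Note to self, groups at the reacting atoms: in the ketene `O=[C:2]=[CH2:5]`, C2 carries the oxygen and C5 is the methylene end; in the alkyne `FC(F)[C:4]#[CH:7]`, C4 bears a difluoromethyl group and C7 is the terminal carbon with its one hydrogen. The product side is `O=[C:2]1[CH2:5][C:4](C(F)F)=[CH:7]1`. The step drawn here, read from left to right, is a [2+2] cycloaddition of a ketene with an alkyne to a cyclobutenone.

Both molecules have two different reacting ends, so two pairings are conceivable, and the drawing shows one of them. Two bonds are new on the product side: C5-C4 joins the methylene end to the carbon bearing the difluoromethyl group, and C2-C7 joins the carbonyl carbon to the terminal alkyne carbon. The ring in the product has four atoms. C5-C2, a double bond in the ketene, drops to a single bond. C7-C4, the triple bond of the alkyne, drops to a double bond. All atoms of both molecules end up in the one product, and nothing is split off.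

The class is one in which two molecules become one; both reaction energies are differences between the separate, relaxed molecules of the two sides, product side less reactant side; geometries, harmonic frequencies and energies are all computed at B3LYP-D3(BJ)/def2-SVP in the gas phase; each species counts as an ideal gas at 1 atm, 298.15 K. The electronic reaction energy of this step, -44.4 kcal/mol, becomes -27.7 kcal/mol in free energy: the correction amounts to +16.7 kcal/mol. Two molecules end as one, so free motion has turned into vibration: the entropy term alone comes to +12.9 kcal/mol; zero-point energy and thermal enthalpy make up the other +3.8 kcal/mol of the correction. Taking every class together, over 22,021 computed steps in which two molecules become one, none larger than 28 non-hydrogen atoms, the correction has a median of +18.1 kcal/mol, and four in five lie between +16.1 kcal/mol and +19.7 kcal/mol; without a class to go by, the estimate is the electronic reaction energy plus 18.1 kcal/mol, give or take 2.0 kcal/mol. That margin comes from the classes counted, most of them cycloadditions, and does not hold for every class: many steps that join two molecules add only about 15 kcal/mol. Counting this class alone, 76 steps give a median correction of +15.9 kcal/mol, four in five between +15.0 kcal/mol and +17.3 kcal/mol; this step's own correction lies inside that range. The finer rule puts the reaction energy in free energy of a further step of the class at its electronic reaction energy plus 15.9 kcal/mol, margin 1.4 kcal/mol, as far as that range reaches from the median; the two margins come from how far the corrections scatter; the error of the level itself is in neither. For this step the coarser estimate is -26.3 kcal/mol, the computed value -27.7 kcal/mol: 1.4 kcal/mol away, inside the coarser rule's margin of 2.0 kcal/mol. The class's rule yields -44.4 kcal/mol plus 15.9 kcal/mol, that is -28.5 kcal/mol, and leaves 0.8 kcal/mol to the computed -27.7 kcal/mol: inside the class's margin of 1.4 kcal/mol; on this step the class's rule is the closer of the two.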